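The forecaster could see the structures, the bonds that change, the level and the medium of the calculation; it could see none of the calculation's numbers. Everything it concluded had to come from the drawing alone, and the drawing is where any check has to start. The reaction as drawn is `C=C/[CH:6]=[N+:7](/C)[CH2-:2].C[C:1](CC#N)=[CH2:3]>>C=C[C@H:6]1[N:7](C)[CH2:2][CH2:3][C@@:1]1(C)CC#N`. As drawn, from left to right, this step is a 1,3-dipolar cycloaddition of an azomethine ylide to an alkene. Partner A is `C=C/[CH:6]=[N+:7](\[CH2-:2])C`, which bears C2, C6 and N7, and partner B is `[CH2:3]=[C:1](C)CC#N`, which bears C1 and C3.

What can be read off with certainty? The new bonds are C2-C3 and C6-C1. The product `C=C[C@H:6]1[N:7](C)[CH2:2][CH2:3][C@@:1]1(C)CC#N` holds a ring of five atoms, one of them a nitrogen. C2 is an unsubstituted methylene, and C3 is the unsubstituted end of the alkene. C6 carries a vinyl group, and C1 carries a methyl group and a cyanomethyl group. These are facts of the drawing, and whatever goes beyond them is inference.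

The inference went as follows. The forecaster reasoned that C2 would be the most nucleophilic end of partner A. The forecaster expected C2-C3 to be the shorter of the two new bonds at the transition state. With a vinyl group on C6 and two groups on C1, C6-C1 was expected to stay long. The forecaster then turned to the height of the barrier. The forecaster judged partner B to be an unactivated alkene. It reasoned that a methylene would insulate the cyano group from the double bond. The forecaster expected conjugation with the vinyl group to stabilise partner A. It thought that the gap between the frontier orbitals would be moderate. The forecaster expected the new quaternary centre at C1 to add to the cost. From these considerations the forecaster inferred a figure for the barrier above the complex of the two partners. With both forming bonds long and the ring still open, the forecaster expected an early transition state.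

Each of these claims can now be tested, but one thing has to be known before any of them. Is there a true saddle point joining these structures? The calculation locates one, with a single imaginary frequency of 328i cm-1, and the path has a single stage.

What, then, is the distance across the C2-C3 gap at that point? The optimised structure has C2-C3 at 2.20 Å at the transition state. The forecast of 2.15 Å for C2-C3 is 0.05 Å shorter than the calculated value and counts as a hit. The other gap needs the same check, and here the computed structure has C6-C1 at 2.75 Å. The forecast of 2.50 Å for C6-C1 is 0.25 Å shorter than the calculated value. A distance means little without a reference, and the product end supplies one, with C2-C3 at 1.54 Å at the product end of the path and C6-C1 at 1.57 Å.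

A length also needs a second measure beside it. For that purpose, by bond order is meant the Wiberg bond order in the IAO basis, by charge the IAO charge, at B3LYP-D3(BJ)/def2-SVP. The saddle point shows a bond order of 0.37 for C2-C3 at the transition state and a bond order of 0.19 for C6-C1. What of the bonds already present in the two partners? The same structure has a bond order of 1.56 for C1-C3 and a bond order of 1.29 for N7-C2.

How far along the path does that place the saddle point? A bond order at one point cannot answer this alone, so each one has to be set against its whole change. C2-C3 stands at 36% of its change in bond order, and C6-C1 stands at 19% of its change in bond order. The two forming bonds have made 27% of their change in bond order on average. The blind forecast that the transition state would be early holds: the saddle point is early.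

Two further questions concern the saddle point itself. Which atoms move in the mode that crosses it? Of the stretching of the two forming bonds in the imaginary mode, C2-C3 makes up 75%. Has any charge passed between the reacting molecules by then? Partner A has given up 0.13 e of charge at the transition state, and partner B has taken up 0.13 e of charge at the transition state.

The energies remain, and an energy means nothing until its terms are fixed. Here, the level is ωB97X-D/def2-TZVP//B3LYP-D3(BJ)/def2-SVP in the gas phase, the energies are given in electronic energy and a barrier is counted from the complex of the two partners, unless something else is named. How do the two ends of the path compare? The calculation finds a -56.7 kcal/mol reaction energy in electronic energy between the minima at the two ends of the path at ωB97X-D/def2-TZVP//B3LYP-D3(BJ)/def2-SVP in the gas phase. And how high is the pass on the way there? The climb comes out as a barrier of 9.7 kcal/mol in electronic energy above the complex of the two partners at ωB97X-D/def2-TZVP//B3LYP-D3(BJ)/def2-SVP in the gas phase. The blind forecast of 17.0 kcal/mol for the barrier in electronic energy above the complex of the two partners at ωB97X-D/def2-TZVP//B3LYP-D3(BJ)/def2-SVP in the gas phase lies 7.3 kcal/mol over the calculated value.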